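`CC[N:6]=[N+:3]=[N-:2].C[C:9]#[C:1]C1OCCO1`

An ethyl group sits on N6 of the azide `CC[N:6]=[N+:3]=[N-:2]`, N3 is the middle nitrogen of the chain, and N2 is the bare end with nothing else on it. The alkyne `C[C:9]#[C:1]C1OCCO1` has a methyl group on C9. On C1 it has a ring holding two oxygen atoms, joined through the ring carbon that stands between those oxygens. C9 and C1 are the two carbons of the triple bond, and each carries one group and no hydrogen. The two ends of the alkyne therefore differ, and so do the two ends of the azide: one nitrogen bears ethyl, the other bears nothing.

The step as drawn is `CC[N:6]=[N+:3]=[N-:2].C[C:9]#[C:1]C1OCCO1>>CC[n:6]1[n:3][n:2][c:9](C)[c:1]1C1OCCO1`. The step drawn here, read from left to right, is a 1,3-dipolar cycloaddition of an azide to an alkyne.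

The drawing settles which way round the partners join. Two bonds form, N6-C1 and N2-C9, and they close a ring of N6, N3, N2, C9 and C1. The ethyl group and the oxygen ring land on neighbouring atoms of that new ring, and the methyl group stands on C9 beside N2. N6-N3, N3-N2 and C1-C9 stay as bonds between the same atoms, now inside the ring. Nothing leaves: every atom of the two starting molecules is still there in the product.

The drawing leaves three things open for anyone planning this step: where the top of the climb lies, how high it is, and how far the new bonds have come there. For the numbers, the level is B3LYP-D3(BJ)/def2-SVP in the gas phase, the energies are given in electronic energy and a barrier is counted from the complex of the two partners, unless something else is named. Also, bond orders are Wiberg bond orders in the IAO basis.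

Read the path from the reactant end and keep an eye on N6 and C1, and on N2 and C9: the point at 24% of the stretch of the path in which the bonds change has an electronic energy at B3LYP-D3(BJ)/def2-SVP in the gas phase of 19.2 kcal/mol above the complex of the two partners, with 2.25 Å for N6-C1 (bond order 0.21), 2.26 Å for N2-C9 (0.22).

Where does the transition state lie? The transition state is reached at 30% of the stretch of the path in which the bonds change.

How high is that top? The climb comes out as a barrier of 19.6 kcal/mol at B3LYP-D3(BJ)/def2-SVP in the gas phase, in electronic energy, above the complex of the two partners. Beside it stands a barrier of 22.9 kcal/mol at ωB97M-V/def2-TZVP//B3LYP-D3(BJ)/def2-SVP in the gas phase, in electronic energy, above the complex of the two partners.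

How far have the new bonds come at that top? The two forming bonds have made 22% of their change in bond order at the transition state, on average: by that measure (under 40% early, over 60% late) it is early; where it lies on the way, in per cent of the stretch, is another measure. Along the path the bonds change in one stage.

Now look at N6-C1 and N2-C9: the point at 51% of the stretch of the path in which the bonds change has an electronic energy at B3LYP-D3(BJ)/def2-SVP in the gas phase of 12.2 kcal/mol above the complex of the two partners, with 1.98 Å for N6-C1 (bond order 0.54), 1.91 Å for N2-C9 (0.62).

From the point at 51% of that stretch the energy has 81.0 kcal/mol yet to fall to the minimum at the product end of the path. The calculation gives a reaction energy of -68.8 kcal/mol at B3LYP-D3(BJ)/def2-SVP in the gas phase, in electronic energy, between the minima at the two ends of the path.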